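I start with the frontier orbitals of the two molecules. Partner A is `[CH2:8]=[CH:1][C:6](=[CH2:7])F`, which bears C1, C6, C7 and C8, and partner B is `[S:5]=[CH:9]c1ncco1`, which bears S5 and C9. The calculation places the HOMO of partner A at -6.6 eV at B3LYP-D3(BJ)/def2-SVP, with the LUMO of partner A at -1.3 eV at B3LYP-D3(BJ)/def2-SVP. Beside these stand the HOMO of partner B at -6.2 eV at B3LYP-D3(BJ)/def2-SVP and the LUMO of partner B at -3.0 eV at B3LYP-D3(BJ)/def2-SVP. Each filled orbital can pair with the empty orbital of the other molecule, and that makes two possible gaps. Which pairing has the narrower gap? The gap from the HOMO of partner B to the LUMO of partner A at B3LYP-D3(BJ)/def2-SVP, 5.0 eV, is larger than the gap from the HOMO of partner A to the LUMO of partner B at B3LYP-D3(BJ)/def2-SVP, 3.6 eV.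

Now the structures, because those orbitals have to do some work. The step as drawn is `F[C:6]([CH:1]=[CH2:8])=[CH2:7].c1coc([CH:9]=[S:5])n1>>F[C:6]1=[CH:1][CH2:8][S:5][C@H:9](c2ncco2)[CH2:7]1`. The step drawn here, read from left to right, is a hetero-Diels-Alder reaction of a diene with a thiocarbonyl compound.

Reading the drawing, C7 and C8 are the two open ends of the diene. The fluorine sits on C6, next to C7, and C1 carries only hydrogen. In partner B, C9 carries a hydrogen and the five-membered ring with its oxygen and nitrogen, and S5 carries nothing else. Two bonds form: C7-C9 and C8-S5. C7-C6 and C1-C8 each drop to a single bond, and C6-C1 rises to a double bond. C9-S5 drops to a single bond. The product is a six-membered ring with one sulfur in it and the fluorine on its remaining double bond.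

That leaves plain questions. How long are the new bonds at the saddle point, how far has each come, and which partner gives up electrons on the way there?

The transition state is endo, its reacting atoms forming a ring of six atoms, and the optimised structure has C7-C9 at 2.26 Å and C8-S5 at 2.51 Å at the transition state. For comparison, the finished ring has a C7-C9 distance of 1.54 Å at the product end of the path and a C8-S5 distance of 1.86 Å. By bond order is meant the Wiberg bond order in the IAO basis, by charge the IAO charge, at B3LYP-D3(BJ)/def2-SVP. At the saddle point the calculation has a bond order of 0.34 for C7-C9 at the transition state and a bond order of 0.34 for C8-S5. At the transition state, C7-C9 and C8-S5 are about equally far along. On average the two forming bonds stand at 33% of their change in bond order at the transition state, and the saddle point is early.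

What about the bonds that were already there? Along the carbon chain the same structure has a bond order of 1.47 for C7-C6 at the transition state, a bond order of 1.56 for C1-C8 and a bond order of 1.30 for C6-C1. The carbon-sulfur bond of partner B stands at a bond order of 1.46 for C9-S5.

And the electrons? Partner A has given up 0.17 e of charge at the transition state, and partner B has taken up 0.17 e of charge at the transition state. The path has a single stage.

How high is the climb, and where does the step end? Energies are given in electronic energy at ωB97M-V/def2-TZVP//B3LYP-D3(BJ)/def2-SVP in the gas phase and a barrier is counted from the separated molecules, unless something else is named. The calculation arrives at a barrier of 8.0 kcal/mol at ωB97M-V/def2-TZVP//B3LYP-D3(BJ)/def2-SVP in the gas phase, in electronic energy, above the separated molecules. The step ends with a reaction energy of -43.7 kcal/mol at ωB97M-V/def2-TZVP//B3LYP-D3(BJ)/def2-SVP in the gas phase, in electronic energy, between the separate, relaxed molecules of the two sides.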